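`CS[C:2](=[S:4])[O:7][c:9]1ccccc1-c1cccc(Cl)c1`

On the left side of the drawing, C2 carries three groups: a methylthio group, the double-bonded sulfur S4 and the singly bonded oxygen O7, and O7 is bonded in turn to C9 of a benzene ring: `CS[C:2](=[S:4])[O:7][c:9]1ccccc1-c1cccc(Cl)c1>>CS[C:2]([S:4][c:9]1ccccc1-c1cccc(Cl)c1)=[O:7]`. The step drawn here, read from left to right, is a 1,3 shift of an aryl group from oxygen to sulfur in O-aryl thiono compounds. In the reactant, C2 and S4 make up a thiocarbonyl group, and S4 has C2 as its one partner. O7 has two partners, C2 and C9. C9 carries no hydrogen: its three partners are O7 and two carbons of its own ring. One of these two ring neighbours bears a second benzene ring, joined by a single carbon-carbon bond. That second ring carries one chlorine, meta to the bond between the rings. The product on the right side is an isomer of the reactant, with the same molecular formula. In it, C2 and O7 make up a carbonyl group, and O7 has C2 as its one partner. S4 now has two partners, C2 and C9, and it links the carbonyl carbon to the ring. Read from the two drawings, C9-S4 forms and C9-O7 breaks. At the central carbon, O7-C2 rises to a double bond and C2-S4 drops to a single bond. The three partners of C9 on the right side are S4 and the same two ring carbons. One set of geometries, optimised at B3LYP-D3(BJ)/def2-SVP, serves both levels; each reaction energy is taken between the reactant and the product, each at its lowest located minimum; all energies are electronic energies in the gas phase. This step's reaction energy is -12.0 kcal/mol at B3LYP-D3(BJ)/def2-SVP and -14.1 kcal/mol at B3LYP-D3(BJ)/def2-TZVP; that is a shift of -2.1 kcal/mol. Among the 253 steps counted for this class, the median shift is -2.4 kcal/mol and eight of ten fall between -2.9 kcal/mol and -2.2 kcal/mol; this step is among those counted and lies over that span. With a further step of this class in hand, take 2.4 kcal/mol off the value at B3LYP-D3(BJ)/def2-SVP, and the result estimates that step's reaction energy at B3LYP-D3(BJ)/def2-TZVP, give or take 0.5 kcal/mol (how far that span reaches from its median); what the margin covers is the shift's spread among the counted steps, not the error of either level. On this step: -12.0 kcal/mol less 2.4 kcal/mol gives -14.4 kcal/mol, against -14.1 kcal/mol at B3LYP-D3(BJ)/def2-TZVP; the two values lie 0.3 kcal/mol apart, inside the margin; the rule aside, 2.1 kcal/mol separates the value at B3LYP-D3(BJ)/def2-SVP from the value at B3LYP-D3(BJ)/def2-TZVP; a step beyond the span's end nearer the median can still lie inside the margin, which is the span's longer side.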